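Bonds to make and break, read from `COC(C[CH2:5][C:8](=O)[N:2]=[N+:4]=[N-:3])OC>>COC(C[CH2:5][N:2]=[C:8]=O)OC.[N:4]#[N:3]`: C5-N2 forms, while C5-C8 and N2-N4 break. As drawn, from left to right, this step is a Curtius rearrangement.

Note to self, reactant first. `COC(C[CH2:5][C:8](=O)[N:2]=[N+:4]=[N-:3])OC` is an acyl azide on a chain of four carbons. At one end of the chain stands the acetal carbon, which bears two methoxy groups and one hydrogen. Next comes a methylene carbon, then C5, also a methylene carbon, then C8, the carbonyl carbon. C8 has its oxygen as a double bond, C5 as one single bond and N2 as the other. The azide runs N2, N4, N3: N2 is bonded to C8 and doubly bonded to N4, N4 carries the formal positive charge, and the terminal N3, doubly bonded to N4, carries the formal negative charge. C5 bears two hydrogens and the rest of the chain. The acetal carbon lies two bonds from C5, and none of its bonds is on the list of changes.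

Now the changes, all in the same step. C5 swaps its partner: C5-C8 breaks, C5-N2 forms, and the whole chain goes with C5 from carbon to nitrogen. N2-N4 breaks, and C8-N2 rises to a double bond. N4-N3 rises to a triple bond, and that pair leaves as `N#N`. What is new in `COC(C[CH2:5][N:2]=[C:8]=O)OC` is the isocyanate group at the end of the chain, and both products are drawn without formal charges.

On geometries from B3LYP-D3(BJ)/def2-SVP throughout: electronic energies in the gas phase, with barriers from the reactant at its lowest located minimum. 31.0 kcal/mol at M06-2X/def2-TZVP, 27.5 kcal/mol at ωB97M-V/def2-TZVP: this step's barrier moves by -3.5 kcal/mol between the two. Its class, 203 steps computed alike, has a median of -3.8 kcal/mol for that change, with eight of ten from -4.3 kcal/mol to -3.4 kcal/mol: this step lies inside that span. Add the class's median to a barrier at M06-2X/def2-TZVP: in eight of ten or more of these steps the sum lay within 0.5 kcal/mol of the barrier at ωB97M-V/def2-TZVP; on a next step of the class allow for as much. On this step itself 31.0 kcal/mol with the median added gives 27.2 kcal/mol, 0.3 kcal/mol from the 27.5 kcal/mol at ωB97M-V/def2-TZVP: within that allowance.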